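I read the reactant `N#[C:5][C@H:9](O)[C:3](O)=[O:1]` before anything else. C9 carries four things: a hydrogen, a hydroxyl group, the cyano carbon C5 and the acid carbon C3. C3 carries its own hydroxyl group and the carbonyl oxygen O1. In the product `N#[C:5][O:1]/[C:3](O)=[CH:9]\O` the cyano group sits on O1. C9 keeps its hydrogen and its hydroxyl group.

I list the changes. C5-O1 forms. C9-C5 breaks. C9-C3 rises to a double bond. C3-O1 drops to a single bond. The four reacting atoms are C5, C9, C3 and O1, so the transition state is a ring of four atoms. The cyano group changes its place from C9 to O1, two atoms apart in the chain.

What would one say with the structures alone? The forecaster pictured the cyano group as a cyanide-like fragment able to carry negative charge. It reasoned that the rest of the molecule would be left short of electrons, so that the transition state should be charge-separated. With nothing around the molecule to steady that separation, the barrier was expected to be large. The forecaster thought that the lone pairs of the two hydroxyl groups would help and that the product should be a stable arrangement, so it expected the barrier to stay short of extreme. For the geometry it expected a stretched C9-C5 and a long C5-O1 contact. The forecaster reasoned that the departure from C9 would run ahead of the recombination at O1, so C9-C5 should be the bond further along.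

Now the saddle point itself. I ask for the two distances, and the calculation gives 1.48 Å for C5-O1 and 1.92 Å for C9-C5 at the transition state. On the new bond: the forecast of 1.95 Å for C5-O1 is 0.47 Å longer than the calculated value. On the breaking bond: the forecast of 2.10 Å for C9-C5 is 0.18 Å longer than the calculated value.

How far has each bond changed? I need a convention for that: bond orders are Wiberg bond orders in the IAO basis and charges are IAO charges, at B3LYP-D3(BJ)/def2-SVP on the data set's geometries. The calculation gives a C5-O1 bond order of 0.78 at the transition state and a C9-C5 bond order of 0.47. As shares: C5-O1 stands at 68% of its change in bond order, and C9-C5 stands at 54% of its change in bond order. On the two changing bonds: the blind forecast that C9-C5 would be further along than C5-O1 at the transition state has the numbers leaning against it: they put C5-O1 ahead, though not by enough on every measure for a firm call. The two bonds of the framework come next, and the calculation gives a C9-C3 bond order of 1.18 at the transition state and a C3-O1 bond order of 1.21. Which side does this picture look like? By the calculation, on average the two forming and breaking bonds stand at 61% of their change in bond order, and the transition state is late.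

Is there the charge separation that was pictured? I look at the three atoms that matter for it. The calculation puts 0.20 e on C5 at the transition state, -0.09 e on C9 and -0.30 e on O1.

Only now the energies. The convention: energies are given in electronic energy at B3LYP-D3/TZVP in the gas phase, unless something else is named, and a barrier is counted from the reactant as the data set optimised it on its own. The RGD1 data set gives the energies, at B3LYP-D3/TZVP; ours, on the set's geometries, are the bond orders and charges, at B3LYP-D3(BJ)/def2-SVP; the set assigned the saddle point to this reaction with a trained classifier, and it reports no path followed from it at a DFT level. For the forward climb the calculation gives a barrier of 94.4 kcal/mol in electronic energy at B3LYP-D3/TZVP in the gas phase (above the reactant as the data set optimised it on its own). On the height: the blind forecast of 42.0 kcal/mol for the barrier in electronic energy at B3LYP-D3/TZVP in the gas phase (above the reactant as the data set optimised it on its own) lies 52.4 kcal/mol under the calculated value. How do the two sides compare? The calculation gives a reaction energy of 43.6 kcal/mol in electronic energy at B3LYP-D3/TZVP in the gas phase (between the molecules of the two sides, each as the data set optimised it on its own). At this level the calculation puts the product well above the reactant, less stable than was forecast. For the way back it gives a reverse barrier of 50.8 kcal/mol in electronic energy at B3LYP-D3/TZVP in the gas phase (above the product as the data set optimised it on its own).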